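Start with what sits at the reacting atoms in `CCC(=O)[C:12]1=[CH:11][CH2:8][CH2:4][CH:5]=[C:9]1C.Cl[C:6]#[CH:3]>>CCC(=O)[c:12]1[cH:11][cH:8][cH:4][cH:5][c:9]1C.Cl[CH:6]=[CH2:3]`: on the ring, two neighbouring methylene carbons, C8 and C4; on the alkyne, a chlorine on C6 and a hydrogen on C3. The step drawn here, read from left to right, is a transfer of two hydrogens from a cyclohexadiene to an alkyne, drawn as one step. What is the ring on the left? It has six carbons, with the double bonds C12-C11 and C5-C9 drawn next to the methylene pair: C11 is bonded to C8, and C5 to C4. C12 carries a propanoyl group, C9 carries a methyl group, and these two carbons are bonded to each other. The partner is chloroethyne, with C3 and C6 joined by a triple bond. Which bonds are gone on the right? Two: C8-H8 breaks and C4-H4 breaks. Which are new? Also two: H8-C3 forms and H4-C6 forms. H8 passes from C8 to C3, and H4 passes from C4 to C6. And what do you find on the product side? The ring is now a benzene ring, with one hydrogen each on C11, C8, C4 and C5, and the molecule is an aryl ketone. The other product is chloroethene: C3-C6 drops to a double bond, C3 now bears two hydrogens, and C6 bears one hydrogen beside its chlorine. Electronic energies in the gas phase are used throughout; reaction energies are differences between the separate, relaxed molecules of the two sides; the geometries come from B3LYP-D3(BJ)/def2-SVP and stay the same at both levels. From B3LYP-D3(BJ)/def2-SVP to B3LYP-D3(BJ)/def2-TZVP this step's reaction energy goes from -61.1 kcal/mol to -60.0 kcal/mol; that is a shift of +1.1 kcal/mol. In this class, with 46 steps counted, the shift has a median of +0.9 kcal/mol, eight of ten from +0.6 kcal/mol to +1.4 kcal/mol; this step is among those counted and lies inside that span. With a further step of this class in hand, its reaction energy at B3LYP-D3(BJ)/def2-SVP plus 0.9 kcal/mol stands for the one at B3LYP-D3(BJ)/def2-TZVP, with a margin of 0.5 kcal/mol, as far as that span reaches from the median; that margin is on the change of level alone; the margin, 0.5 kcal/mol, is more than half of the median's 0.9 kcal/mol: the rule tells which way the reaction energy shifts rather than by how much. Applied to this step, the rule turns -61.1 kcal/mol into -60.2 kcal/mol (plus 0.9 kcal/mol), where B3LYP-D3(BJ)/def2-TZVP gives -60.0 kcal/mol, 0.2 kcal/mol away, inside the margin; without the median shift the two values lie 1.1 kcal/mol apart.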